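`CN(N)[NH:4]/[CH:3]=[C:8](\C)C#N`

How far does the barrier of one step move between two kinds of calculation on the same geometries, and what should I allow for on a next step of its class?

Start with the drawing, where a methyl group and a cyano group sit on C8, C3 carries one hydrogen, and N4 carries one hydrogen and a further nitrogen, which bears a methyl group and an amino group: `CN(N)[NH:4]/[CH:3]=[C:8](\C)C#N>>CN(N)[N@@H+:4]1[CH-:3][C@:8]1(C)C#N`. The steps of one class all share one pattern of changing bonds between the same elements; in this step a carbon-nitrogen bond forms and a carbon-carbon double bond becomes a single bond; the members are steps that start from one molecule, taken from a public data set and computed anew. In the steps of one class the same bonds change and the same ones share an atom; the members have at most 10 non-hydrogen atoms.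

The reactant is an open chain of three nitrogens in a row, with the amino group at one end and N4 at the other. N4 is joined to C3, and C3 is the hydrogen-bearing end of the double bond to C8. The nitrogen N4 is thus attached to one alkene carbon, and the step joins it to the other one as well. The new bond N4-C8 forms, and C8-C3 drops to a single bond. At the saddle point, N4, C3 and C8 form a ring of three atoms. The product is a ring through these same atoms, in which N4 bears a formal positive charge, C3 bears a formal negative charge, and C8 has four single-bonded neighbours, counting the cyano carbon. Both N4 and C8 are drawn as stereocentres.

Counted from the minimum at the reactant end of the path: electronic energies, gas phase, geometries from B3LYP-D3(BJ)/def2-SVP throughout.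

From B3LYP/def2-SVP to B3LYP-D3(BJ)/def2-SVP this step's barrier goes from 87.0 kcal/mol to 85.2 kcal/mol: by -1.8 kcal/mol. The class's own record, 96 steps computed alike: a median move of -0.4 kcal/mol, eight of ten from -1.3 kcal/mol to +0.4 kcal/mol: this step lies under the lower end of that span. In the median the class hardly moves, by -0.4 kcal/mol: what matters is the allowance; what carries over to a next step computed alike is the barrier at B3LYP/def2-SVP plus the class's median, with an allowance of 0.9 kcal/mol, as an estimate of the barrier at B3LYP-D3(BJ)/def2-SVP: the sum lay that near in eight of ten or more of the steps counted. This step itself: 87.0 kcal/mol at B3LYP/def2-SVP against 85.2 kcal/mol at B3LYP-D3(BJ)/def2-SVP, 1.8 kcal/mol apart; with the median added 86.6 kcal/mol, 1.4 kcal/mol apart: outside the allowance. The 96 steps counted include this step.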